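`[CH:7]#[N+:1][CH2-:8].CC(=O)OC[C:3]#[C:9]C`

Hydrogens alone sit on the two carbon ends of `[CH:7]#[N+:1][CH2-:8]`: one on C7, two on C8. A methyl group sits on C9 of `CC(=O)OC[C:3]#[C:9]C`, and a methylene carbon bearing an acetate ester sits on C3. The right-hand side of the step is `CC(=O)OC[C:3]1=[C:9](C)[CH:7]=[N:1][CH2:8]1`.

The step drawn here, read from left to right, is a 1,3-dipolar cycloaddition of a nitrile ylide to an alkyne.

What is each molecule? In the ylide, N1 stands between C7 and C8, with a triple bond to C7. N1 carries a formal positive charge and C8 a formal negative charge. In the alkyne, C3 and C9 are the two carbons of the triple bond. The product is a neutral five-membered ring holding one nitrogen and two double bonds, and it carries the methyl group and the ester arm on neighbouring ring carbons.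

Which bonds are new? C7-C9 forms, joining the one-hydrogen end of the ylide to the methyl-bearing carbon of the alkyne. C8-C3 forms, joining the two-hydrogen end to the carbon with the ester arm.

Which bonds are gone? The drawing marks none as broken. C9-C3 is a triple bond on the left and a double bond on the right, and the carbon-nitrogen triple bond of the ylide is a double bond in the ring.

A reaction energy is the difference between the separate, relaxed molecules of the two sides; all energies are electronic energies in the gas phase; the geometries come from B3LYP-D3(BJ)/def2-SVP and stay the same at both levels. From B3LYP-D3(BJ)/def2-SVP to B3LYP-D3(BJ)/def2-TZVP this step's reaction energy goes from -93.2 kcal/mol to -87.1 kcal/mol; the shift is +6.1 kcal/mol. Among the 296 steps counted for this class, the same change of level shifts the reaction energy by +5.6 kcal/mol in the median, by +5.1 kcal/mol to +6.4 kcal/mol in eight of ten; among those counted, this step lies inside that span. For a further step in this class, its reaction energy at B3LYP-D3(BJ)/def2-SVP plus 5.6 kcal/mol stands for the one at B3LYP-D3(BJ)/def2-TZVP, give or take 0.8 kcal/mol (how far that span reaches from its median); it is the shift's spread that the margin measures: how near either level comes to the true value is another matter. Applied to this step, the rule turns -93.2 kcal/mol into -87.6 kcal/mol (plus 5.6 kcal/mol), where B3LYP-D3(BJ)/def2-TZVP gives -87.1 kcal/mol, 0.5 kcal/mol away, inside the margin. This step's reaction energy is better taken from ωB97M-V/def2-TZVP, which on the same geometries gives -95.7 kcal/mol.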